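How far, and which way, is the barrier of the following step corrected, and what margin belongs on a further step of its class? In `C[O:2][C@@:7](C)(O)/[N:6]=[CH:9]\O>>C[O:2][C@@H:9](O)/[N:6]=[C:7](\C)O`, the reacting carbon C7 carries a methyl group, a hydroxyl group, the methoxy oxygen O2 and the nitrogen N6, while C9, the neighbour of N6 on the other side, carries one hydrogen and a hydroxyl group. The steps classed with this one are steps that start from one molecule, taken from a public data set and computed anew; they share one pattern of bonds with it: a carbon-oxygen bond forms, a carbon-oxygen bond breaks, a carbon-nitrogen single bond becomes a double bond and a carbon-nitrogen double bond becomes a single bond. The class takes in which changing bonds share an atom and leaves out all else in a structure; in size the members go up to 9 non-hydrogen atoms.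

The reactant is one neutral open-chain molecule of eight non-hydrogen atoms. N6 links its two reacting carbons, by a single bond to C7 and by a double bond to C9. C7 bears four different groups and is a stereocentre as drawn, and C9 has three neighbours. In the step, the methoxy group changes its carbon: C9-O2 forms and C7-O2 breaks. C9-N6 drops to a single bond, and C7-N6 rises to a double bond. At the saddle point O2, C7, N6 and C9 form a ring of four atoms. The product is a neutral open-chain isomer of the reactant. New in it is the stereocentre at C9, which now bears the methoxy group, a hydroxyl group, a hydrogen and N6; C7 now bears a methyl group, a hydroxyl group and the double bond to N6.

The two barriers told here count from the minimum at the reactant end of the path; in this class one molecule passes through the saddle point; all at B3LYP-D3(BJ)/def2-SVP, geometries and harmonic frequencies too, as an ideal gas at 298.15 K and 1 atm. A Gibbs free energy of activation adds to the electronic barrier the changes in zero-point energy, thermal enthalpy and, times minus the temperature, entropy. This step's barrier is 46.6 kcal/mol in electronic energy and 45.5 kcal/mol in free energy: a correction of -1.1 kcal/mol. Counted over 66 of the class's steps, the correction has a median of -1.5 kcal/mol; the middle four fifths reach from -2.9 kcal/mol to -0.5 kcal/mol; the step told here lies inside that range. With 1.5 kcal/mol taken off, the electronic barrier met the barrier in free energy within 1.4 kcal/mol in at least four of five counted steps; the same serves for a further step of the class. Tried on this step: 46.6 kcal/mol with 1.5 kcal/mol taken off comes to 45.1 kcal/mol; the calculation gives 45.5 kcal/mol: 0.4 kcal/mol off, inside the margin.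

How often such an estimate holds was counted on some computed cases of the class; for further cases it may hold less often.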